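Reading the structures first: `[BH3-:6][NH3+:4].CCC[C@@H](C)[CH:9]=[O:5]>>[BH2:6][NH2:4].CCC[C@@H](C)[CH2:9][OH:5]`. On the left, B6 carries H6 and a formal negative charge, and it is bonded to N4, which carries H4 and a formal positive charge. In the other molecule C9 is an aldehyde carbon, double-bonded to O5, and next to it stands a stereocentre with a methyl group and a propyl chain. As drawn, from left to right, this step is a transfer of two hydrogens from an amine borane to a carbonyl group. Bonds H4-N4 and B6-H6 break, H4-O5 and H6-C9 form, and C9-O5 drops to a single bond. The stereocentre stands outside these changes.

How high is the saddle point on the way there? And which number deserves the name barrier, once the kind of energy and the zero of the count are spelled out?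

Convention for these notes: unless something else is named, an energy here is an electronic energy at ωB97M-V/def2-TZVP on geometries from B3LYP-D3(BJ)/def2-SVP in the gas phase, and a barrier is counted from the separated molecules. On that convention the calculation finds a 4.3 kcal/mol barrier in electronic energy above the separated molecules at ωB97M-V/def2-TZVP//B3LYP-D3(BJ)/def2-SVP in the gas phase.

Now the kind of energy, one term at a time. Zero-point energy is the vibrational energy a molecule keeps even in its lowest quantum state. With that term in, the saddle point carries a 3.8 kcal/mol barrier in electronic energy with zero-point energy above the separated molecules at ωB97M-V/def2-TZVP//B3LYP-D3(BJ)/def2-SVP in the gas phase. Enthalpy comes next, and here the saddle point has a 2.8 kcal/mol barrier in enthalpy above the separated molecules at ωB97M-V/def2-TZVP//B3LYP-D3(BJ)/def2-SVP in the gas phase. The harmonic treatment of free energy brings a 14.8 kcal/mol barrier in free energy (harmonic, 1 atm) above the separated molecules at ωB97M-V/def2-TZVP//B3LYP-D3(BJ)/def2-SVP in the gas phase. The low modes after Grimme give a 15.4 kcal/mol barrier in free energy (low modes after Grimme, 1 atm) above the separated molecules at ωB97M-V/def2-TZVP//B3LYP-D3(BJ)/def2-SVP in the gas phase. Changing the standard state gives a 12.9 kcal/mol barrier in free energy (harmonic, 1 M) above the separated molecules at ωB97M-V/def2-TZVP//B3LYP-D3(BJ)/def2-SVP in the gas phase. The low modes after Grimme at that standard state come to a 13.5 kcal/mol barrier in free energy (low modes after Grimme, 1 M) above the separated molecules at ωB97M-V/def2-TZVP//B3LYP-D3(BJ)/def2-SVP in the gas phase.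

Each of these counts starts at the separated molecules. Where else can a count start? The two partners also form a complex, a minimum at the reactant end of the path. From that complex the saddle point stands at a 14.7 kcal/mol barrier in electronic energy above the complex of the two partners at ωB97M-V/def2-TZVP//B3LYP-D3(BJ)/def2-SVP in the gas phase. With low modes after Grimme, the same zero yields a 14.1 kcal/mol barrier in free energy (low modes after Grimme, 1 atm) above the complex of the two partners at ωB97M-V/def2-TZVP//B3LYP-D3(BJ)/def2-SVP in the gas phase. Counted from the complex of the two partners the barrier in electronic energy at B3LYP-D3(BJ)/def2-SVP in the gas phase is 12.5 kcal/mol higher than counted from the separated molecules. Keep basis-set superposition in mind: with a double-zeta basis, partners that sit close use each other's basis functions, so the complex and the saddle point both come out a few kcal/mol too low relative to the separated molecules.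

Where does the step lead? The step has a -16.0 kcal/mol reaction energy in electronic energy between the minima at the two ends of the path at ωB97M-V/def2-TZVP//B3LYP-D3(BJ)/def2-SVP in the gas phase. The calculation also has a -14.3 kcal/mol reaction energy in electronic energy between the minima at the two ends of the path at B3LYP-D3(BJ)/def2-SVP in the gas phase.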